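The forecaster thought of the pull of boron toward oxygen on seeing `C[C:1](=[O:8])[CH2:6][B:2](c1ccncc1)c1ccncc1>>C[C:1]([O:8][B:2](c1ccncc1)c1ccncc1)=[CH2:6]`. As drawn, from left to right, this step is a 1,3-shift of boron from carbon to oxygen in an alpha-boryl ketone. The drawn reactant has B2 bonded to two pyridyl rings and to C6, a methylene carbon joined to the carbonyl carbon C1. Besides C6, the atom C1 bears a methyl group and the carbonyl oxygen O8. The drawn product keeps the two rings on B2, but B2 is now bonded to O8, and C6 is a terminal methylene group. Across the step, B2-O8 forms and B2-C6 breaks, while C6-C1 rises to a double bond and C1-O8 drops to a single bond.

The forecaster reasoned that a boron-oxygen bond was much stronger than a boron-carbon bond. It reasoned that the oxygen lone pair could donate into the empty p orbital on boron even in the reactant. The forecaster pictured the oxygen as already pointed toward boron. The forecaster judged the cyclic arrangement of B2, C6, C1 and O8 easy to reach. The forecaster argued that the two pyridyl rings would make boron more Lewis acidic and ease the climb. The step was expected to be strongly downhill, so the transition state should resemble the reactant and be early. The boron-carbon bond should be only modestly stretched at that point, and the boron-oxygen bond should still be long.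

How far does the bond to carbon stretch at the saddle point? The computed path starts from B2-C6 at 1.59 Å at the reactant end of the path, and the saddle point has B2-C6 at 1.88 Å at the transition state. The forecast of 1.95 Å for B2-C6 was 0.07 Å too long, which counts as a hit. On the oxygen side, the optimised saddle point shows B2-O8 at 1.55 Å. The forecast of 1.80 Å for B2-O8 was 0.25 Å too long. The path ends with B2-O8 at 1.36 Å at the product end of the path.

How high does this saddle point stand? Barriers are counted from the reactant at its lowest located minimum; unless something else is named they are given in electronic energy, in the gas phase, at M06-2X/def2-TZVP//B3LYP-D3(BJ)/def2-SVP. The barrier in electronic energy above the reactant at its lowest located minimum in the gas phase, always with the saddle point and the minima on both sides as optimised at B3LYP-D3(BJ)/def2-SVP, comes to 8.8 kcal/mol at B3LYP-D3(BJ)/def2-SVP, 9.3 kcal/mol at B3LYP/6-31G(d), 10.3 kcal/mol at ωB97X-D/6-311+G(d,p), 7.5 kcal/mol at ωB97X-D/def2-SVP and 5.6 kcal/mol at M06-2X/def2-TZVP. The blind forecast of 12.0 kcal/mol for the barrier in electronic energy above the reactant at its lowest located minimum at M06-2X/def2-TZVP//B3LYP-D3(BJ)/def2-SVP in the gas phase was 6.4 kcal/mol too high. The next question concerns the medium. Going from the gas phase to the SMD (solvation model based on density) continuum model of acetonitrile at B3LYP-D3(BJ)/def2-SVP, in electronic energy, moves the barrier, counted from the reactant at its lowest located minimum, by 0.8 kcal/mol, which counts as about the same. Going from the gas phase to the SMD (solvation model based on density) continuum model of toluene at B3LYP-D3(BJ)/def2-SVP, in electronic energy, moves the barrier, counted from the reactant at its lowest located minimum, by 0.4 kcal/mol, which counts as about the same. The overall energy balance of the step is a reaction energy of -17.8 kcal/mol in electronic energy between the separate, relaxed molecules of the two sides at M06-2X/def2-TZVP//B3LYP-D3(BJ)/def2-SVP in the gas phase.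

What remains is the look of the saddle point itself. The bond orders are of Wiberg's kind, in the IAO basis and the charges are IAO charges, at B3LYP-D3(BJ)/def2-SVP. The two bonds to boron carry a bond order of 0.75 for B2-O8 at the transition state and a bond order of 0.56 for B2-C6. The carbon framework carries a bond order of 1.32 for C6-C1 and a bond order of 1.31 for C1-O8. Boron has a charge of 0.28 e on B2 at the reactant end of the path, set beside a charge of 0.27 e on B2 at the transition state. The methylene carbon has a charge of -0.43 e on C6 at the reactant end of the path, set beside a charge of -0.41 e on C6 at the transition state. The oxygen has a charge of -0.41 e on O8 at the reactant end of the path, set beside a charge of -0.36 e on O8 at the transition state. B2-O8 stands at 60% of its change in bond order, and B2-C6 stands at 43% of its change in bond order. At the transition state, B2-C6 is less advanced than B2-O8. The two forming and breaking bonds have made 52% of their change in bond order on average at the transition state, with a synchronicity of 0.83 at the transition state. The blind forecast that the transition state would be early does not hold: the transition state is central.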